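`COC(=O)[C:2]#[N+:9][N-:4]C.COCC[C:5]#[CH:1]`

The bonds that have to be made and changed run between the atoms C1, C2, C5, N4 and N9 of `COC(=O)[C:2]#[N+:9][N-:4]C.COCC[C:5]#[CH:1]>>COCC[c:5]1[c:2](C(=O)OC)[n:9][n:4](C)[cH:1]1`. As drawn, from left to right, this step is a 1,3-dipolar cycloaddition of a nitrile imine to an alkyne. In the nitrile imine `C[N-:4][N+:9]#[C:2]C(=O)OC`, C2 is triply bonded to N9, which bears the formal positive charge, and N9 is singly bonded to N4, which bears the formal negative charge and a methyl group. C2 also carries the methyl ester group. In the alkyne `[CH:1]#[C:5]CCOC`, the triple bond C5-C1 is terminal: C1 bears a hydrogen and C5 bears a methoxyethyl chain. The new bond C2-C5 joins the ester-bearing carbon to the chain-bearing alkyne carbon, and the new bond N4-C1 joins the methylated nitrogen to the terminal carbon. The product `COCC[c:5]1[cH:1][n:4](C)[n:9][c:2]1C(=O)OC` is a pyrazole whose five ring atoms run N4, N9, C2, C5, C1. C2-N9 and C5-C1, triple bonds as drawn in the reactants, are ring bonds in this product. Every barrier here is an electronic energy at B3LYP-D3(BJ)/def2-SVP; a barrier is counted from the separated molecules; a solvent model enters by single points alone, on the geometries optimised in the gas phase. This step's barrier is 5.2 kcal/mol in the gas phase and 6.4 kcal/mol in a conductor-like polarizable continuum model of toluene: a change of +1.2 kcal/mol. Across the 341 steps counted in this class, the shifts centre on a median of +1.2 kcal/mol, with eight of ten inside +0.8 kcal/mol to +1.7 kcal/mol; this step, itself counted, lies within that span. If a further step of this class is in question, the barrier in the gas phase plus 1.2 kcal/mol serves as the estimate of the one in the conductor-like model of toluene, plus or minus 0.5 kcal/mol, the span's greatest distance from the median; the margin takes up the spread of the shift: how near a continuum model comes to a real solvent is another matter. For the step at hand, 5.2 kcal/mol plus 1.2 kcal/mol gives 6.4 kcal/mol, the very value computed in the conductor-like model of toluene, to the tenth; without the 1.2 kcal/mol of the rule the gap is 1.2 kcal/mol.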